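What goes along with the barrier when you change one group on a ring that has to fold in on itself? Keep that question in front of you while we walk through four molecules.

Start with what they share. Here is the parent reaction, `O[c:9]1[nH][n:5][cH:2][cH:3]1>>O[C:9]12N[N:5]1[CH:2]=[CH:3]2`. You see a five-membered ring with two nitrogen atoms next to each other and three carbon atoms, and a hydroxy group on C9. Which bond is new? One only: C9-N5 forms, across the ring. Look at what that does to the skeleton. C9 and N5 were each already joined to the nitrogen that carries a hydrogen, so a three-membered ring closes on that side. On the other side, C9, C3, C2 and N5 now make up a four-membered ring. The product `O[C:9]12[CH:3]=[CH:2][N:5]1N2` is therefore a bicycle, two small rings that share the new bond. No bond of the ring is cut. In the product as drawn, one double bond is left, and it lies between C2 and C3. C9 now has four single bonds, among them those to the hydroxy oxygen and to both nitrogen atoms.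

Now, what differs from member to member? Only the group on C2. In the hydrogen member, `O[c:9]1[cH:3][cH:2][n:5][nH]1`, C2 carries a hydrogen atom. In the methyl member, `C[c:2]1[cH:3][c:9](O)[nH][n:5]1`, it carries a methyl group. The amino member is `N[c:2]1[cH:3][c:9](O)[nH][n:5]1` and the hydroxy member is `O[c:2]1[cH:3][c:9](O)[nH][n:5]1`. Where does C2 sit relative to the new bond? It is directly joined to N5, which is one end of that bond. It is one atom removed from C9, the other end, with C3 in between. And in the product it is one end of the remaining double bond. You can check this in the labelled reaction of the amino member, `N[c:2]1[n:5][nH][c:9](O)[cH:3]1>>N[C:2]1=[CH:3][C:9]2(O)N[N:5]12`.

Can you group the four by what is drawn? Yes, by the atom through which the group is attached to C2. The amino member and the hydroxy member attach through an atom with a lone pair, nitrogen or oxygen. The methyl member attaches through carbon, and the hydrogen member has only a hydrogen atom there. The hydroxy member has one further feature that you can read off its drawing: it carries a hydroxy group at C2 and another at C9.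

How high is the climb to such a bicycle, and how does it depend on the group? Before any number, a word on conventions: unless something else is named, an energy here is an electronic energy at ωB97M-V/def2-TZVP on geometries from B3LYP-D3(BJ)/def2-SVP in the gas phase, and a barrier is counted from the minimum at the reactant end of the path. With that settled, the four members line up as follows, in rising order of the barrier in electronic energy above the minimum at the reactant end of the path at ωB97M-V/def2-TZVP//B3LYP-D3(BJ)/def2-SVP in the gas phase: the amino member, 80.2 kcal/mol; the hydroxy member, 82.5 kcal/mol; the methyl member, 88.2 kcal/mol; the hydrogen member, 91.6 kcal/mol. Across the four, the calculation finds a range of 11.4 kcal/mol between the lowest and the highest value of the barrier in electronic energy above the minimum at the reactant end of the path at ωB97M-V/def2-TZVP//B3LYP-D3(BJ)/def2-SVP in the gas phase in the series. How wide is the spread if you take the energies straight from the geometry method? There you get a range of 12.3 kcal/mol between the lowest and the highest value of the barrier in electronic energy above the minimum at the reactant end of the path at B3LYP-D3(BJ)/def2-SVP in the gas phase in the series.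

Next, ask where on the way the saddle point lies. For this you need a measure of how far the new bond has come, and by bond order is meant the Wiberg bond order in the IAO basis, at B3LYP-D3(BJ)/def2-SVP. For the parent, C9-N5 stands at 47% of its change in bond order at the transition state of the hydrogen member, and the saddle point shows C9-N5 at 1.80 Å. Turn to the methyl member: C9-N5 stands at 47% of its change in bond order at the transition state of the methyl member, with C9-N5 at 1.81 Å. For the group attached through nitrogen, C9-N5 stands at 49% of its change in bond order at the transition state of the amino member, with C9-N5 at 1.79 Å. For the group attached through oxygen, C9-N5 stands at 50% of its change in bond order at the transition state of the hydroxy member, with C9-N5 at 1.79 Å. As a verdict on the whole set, the transition state is central in all four members.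

That leaves the quantity you meet at the far end of the path. What does it cost to go from the five-membered ring to the bicycle, minimum to minimum? The computed values are these, in rising order of the reaction energy in electronic energy between the minima at the two ends of the path at ωB97M-V/def2-TZVP//B3LYP-D3(BJ)/def2-SVP in the gas phase: the amino member, 70.3 kcal/mol; the hydroxy member, 73.4 kcal/mol, and the methyl member, 74.0 kcal/mol, about the same; the hydrogen member, 77.2 kcal/mol. Set this list beside the earlier one and read the names in each.

Does the reaction energy go along with the barrier in these four members?

Among the four members, in every pair that differs in both, the lower barrier in electronic energy above the minimum at the reactant end of the path at ωB97M-V/def2-TZVP//B3LYP-D3(BJ)/def2-SVP in the gas phase goes with the lower reaction energy between the minima at the two ends of the path; in one further pair the barrier differs though the reaction energy does not.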